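`Fc1c(F)c(F)c([C:3](=[CH2:5])[N-:8][N+:9]#[C:4]c2ccccc2)c(F)c1F`

Two aryl groups sit on the reacting atoms: C3 bears a pentafluorophenyl ring, with fluorine on all five of its free carbons, and C4 bears an unsubstituted phenyl ring, as the reaction shows: `Fc1c(F)c(F)c([C:3](=[CH2:5])[N-:8][N+:9]#[C:4]c2ccccc2)c(F)c1F>>Fc1c(F)c(F)c([C:3]2=[N:8][N:9]=[C:4](c3ccccc3)[CH2:5]2)c(F)c1F`. As drawn, from left to right, this step is a 1,5-electrocyclisation of an N-vinyl nitrile imine.

The reactant is one open chain of five atoms, C5, C3, N8, N9 and C4, with the two aryl rings attached to it. C5 is a methylene end, carrying two hydrogens and no other substituent. It is doubly bonded to C3, whose three neighbours are C5, N8 and the pentafluorophenyl ring. N8 carries the formal negative charge and is bonded to C3 and N9; N9 carries the formal positive charge and is drawn with a triple bond to C4. C4 has two neighbours, N9 and a carbon of the phenyl ring. The molecule as a whole is neutral, with its two formal charges on adjacent nitrogens. C5 and C4 are the two ends of the chain, so joining them closes a ring. One bond forms, C4-C5, and no bond breaks as drawn. Three drawn bonds change their order: C3-C5 drops to a single bond, N8-C3 rises to a double bond, and C4-N9 goes from a triple bond to a double bond. What is new in the product is a five-membered ring with two adjacent nitrogens and no formal charges; C3 and C4 each keep their aryl ring and each bear a double bond to nitrogen, with the methylene C5 between them.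

Counted from the reactant at its lowest located minimum: electronic energies, gas phase, geometries from B3LYP-D3(BJ)/def2-SVP throughout. This step's barrier is 19.3 kcal/mol at M06-2X/def2-TZVP and 14.4 kcal/mol at ωB97M-V/def2-TZVP: it moves by -4.9 kcal/mol. The class's own record, 99 steps computed alike: a median move of -4.1 kcal/mol, eight of ten from -5.1 kcal/mol to -3.7 kcal/mol: this step lies inside that span. The barrier at M06-2X/def2-TZVP with the class's median added came within 1.0 kcal/mol of the barrier at ωB97M-V/def2-TZVP in eight of ten or more of these steps: allow for as much on a next step of the class. For this step the sum is 15.2 kcal/mol and the barrier at ωB97M-V/def2-TZVP 14.4 kcal/mol: 0.8 kcal/mol apart, within the allowance; without the median added the miss is 4.9 kcal/mol; this step is itself among the 99 steps counted.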